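Two new bonds have to be made in `CC(=O)[C:7]#[N+:1][O-:3].C[C:5]#[C:9]C1CCC1>>CC(=O)[c:7]1[n:1][o:3][c:9](C2CCC2)[c:5]1C`: C7-C5 and O3-C9. In `CC(=O)[C:7]#[N+:1][O-:3]`, C7 carries the acetyl group and is triple-bonded to N1. N1 bears the positive formal charge and is joined to O3, which bears the negative one. In `C[C:5]#[C:9]C1CCC1`, the triple bond C5-C9 has a methyl group on C5 and a cyclobutyl ring on C9. The chain C7, N1, O3 thus offers two end atoms, and the triple bond offers two carbons to receive them. C7 is joined to C5 and O3 to C9, so a ring of five atoms closes: C7, N1, O3, C9, C5. In the product `CC(=O)[c:7]1[n:1][o:3][c:9](C2CCC2)[c:5]1C` that ring carries no formal charges, the acetyl group remains on C7, the methyl group on C5 and the cyclobutyl ring on C9. The step drawn here, read from left to right, is a 1,3-dipolar cycloaddition of a nitrile oxide to an alkyne.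

Between these two ends stands a saddle point. How high is it? And when a height has been named, what becomes of it once the same structures are taken to other levels of theory? By how much does each of those levels move it, and in which direction?

For the energies that follow, unless something else is named, an energy here is an electronic energy at ωB97M-V/def2-TZVP on geometries from B3LYP-D3(BJ)/def2-SVP in the gas phase, and a barrier is counted from the separated molecules. On that footing, the step carries a 13.4 kcal/mol barrier in electronic energy above the separated molecules at ωB97M-V/def2-TZVP//B3LYP-D3(BJ)/def2-SVP in the gas phase.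

That is one correct way of quoting the height of this saddle point, and others stand beside it. Side by side, keeping the structures of the saddle point and of the minima on both sides as B3LYP-D3(BJ)/def2-SVP gave them, the barrier in electronic energy above the separated molecules in the gas phase is 8.5 kcal/mol at B3LYP-D3(BJ)/def2-SVP, 13.3 kcal/mol at B3LYP/6-31G(d), 6.4 kcal/mol at B3LYP-D3(BJ)/6-31G(d), 15.7 kcal/mol at ωB97X-D/def2-TZVP and 13.4 kcal/mol at ωB97M-V/def2-TZVP. Three of these numbers can also be read as shifts from the level that supplied the geometries. For the first of the three, set against B3LYP-D3(BJ)/def2-SVP, B3LYP/6-31G(d)//B3LYP-D3(BJ)/def2-SVP raises the barrier, counted from the separated molecules, by 4.8 kcal/mol, both in electronic energy in the gas phase. In the second case, set against B3LYP-D3(BJ)/def2-SVP, B3LYP-D3(BJ)/6-31G(d)//B3LYP-D3(BJ)/def2-SVP lowers the barrier, counted from the separated molecules, by 2.1 kcal/mol, both in electronic energy in the gas phase. In the third case, set against B3LYP-D3(BJ)/def2-SVP, ωB97X-D/def2-TZVP//B3LYP-D3(BJ)/def2-SVP raises the barrier, counted from the separated molecules, by 7.2 kcal/mol, both in electronic energy in the gas phase.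

Where does the step lead once the ring has closed? The step shows a -75.5 kcal/mol reaction energy in electronic energy between the minima at the two ends of the path at B3LYP-D3(BJ)/def2-SVP in the gas phase. The path has a -81.1 kcal/mol reaction energy in electronic energy between the minima at the two ends of the path at ωB97M-V/def2-TZVP//B3LYP-D3(BJ)/def2-SVP in the gas phase.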